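`C1CC1[C:9]([CH:5]=[CH2:7])=[CH2:1].O=C[C:8](F)=[CH2:3]`

How high is the barrier when the group on C9 of the diene changes across five members, and which other quantity changes along with it?

The reaction, drawn for the cyclopropyl member, is `C1CC1[C:9]([CH:5]=[CH2:7])=[CH2:1].O=C[C:8](F)=[CH2:3]>>O=C[C@:8]1(F)[CH2:1][C:9](C2CC2)=[CH:5][CH2:7][CH2:3]1`. The dienophile `[CH2:3]=[C:8](F)C=O` is the same throughout: C8 bears the fluorine and the formyl group, and C3 is its methylene end. The dienes are `C=CC(=C)C1CC1`, `C=CC(=C)CC`, `C=CC(=C)OC(C)=O`, `C=CC(=C)S(C)(=O)=O` and `C=CC(=C)C(F)(F)F`, named in turn cyclopropyl, ethyl, acetoxy, methylsulfonyl and trifluoromethyl.

The five reactions share their reacting atoms. Two bonds form, C7-C3 and C1-C8, and the reacting atoms make a ring of six atoms at the transition state. Within the drawn structures, C5-C9 rises to a double bond, C7-C5 drops to a single bond, C9-C1 drops to a single bond and C3-C8 drops to a single bond.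

What differs sits on C9 alone. C9 is an inner carbon of the diene, bonded to C5 and to C1. C1 lies one bond from C9, and C7 lies two bonds from it. In the product, the group stands on a ring carbon of the double bond to C5.

The atom that joins the group to C9 divides the members into three sets. Cyclopropyl, ethyl and trifluoromethyl are joined through carbon, acetoxy through oxygen, and methylsulfonyl through sulfur. Within the first set, the cyclopropyl group carries a ring of three carbons, the ethyl group an open chain of two carbons, and the trifluoromethyl group three fluorines on one carbon.

Three things are open: the height of each barrier, the reaction energy beside it, and the state of the new bonds at the saddle point. What follows is electronic energy at ωB97M-V/def2-TZVP on geometries from B3LYP-D3(BJ)/def2-SVP in the gas phase, with each barrier counted from the separated molecules, wherever nothing else is named.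

Now the barriers of the five members. In rising order of the barrier in electronic energy above the separated molecules at ωB97M-V/def2-TZVP//B3LYP-D3(BJ)/def2-SVP in the gas phase: the methylsulfonyl member, 14.3 kcal/mol; the acetoxy member, 16.1 kcal/mol, and the cyclopropyl member, 16.3 kcal/mol, and the ethyl member, 16.5 kcal/mol, and the trifluoromethyl member, 16.5 kcal/mol, about the same. The spread of these values comes to a range of 2.2 kcal/mol between the lowest and the highest value of the barrier in electronic energy above the separated molecules at ωB97M-V/def2-TZVP//B3LYP-D3(BJ)/def2-SVP in the gas phase in the series.

Does the reaction energy change from member to member along with the barrier? Beginning with the groups joined through carbon, the calculation finds a reaction energy of -50.5 kcal/mol in electronic energy between the separate, relaxed molecules of the two sides at ωB97M-V/def2-TZVP//B3LYP-D3(BJ)/def2-SVP in the gas phase for the cyclopropyl member. Next to it stands a reaction energy of -50.3 kcal/mol in electronic energy between the separate, relaxed molecules of the two sides at ωB97M-V/def2-TZVP//B3LYP-D3(BJ)/def2-SVP in the gas phase for the ethyl member. The third group of that set comes with a reaction energy of -52.4 kcal/mol in electronic energy between the separate, relaxed molecules of the two sides at ωB97M-V/def2-TZVP//B3LYP-D3(BJ)/def2-SVP in the gas phase for the trifluoromethyl member. Through oxygen, the ring closure has a reaction energy of -51.5 kcal/mol in electronic energy between the separate, relaxed molecules of the two sides at ωB97M-V/def2-TZVP//B3LYP-D3(BJ)/def2-SVP in the gas phase for the acetoxy member. Through sulfur, it has a reaction energy of -52.6 kcal/mol in electronic energy between the separate, relaxed molecules of the two sides at ωB97M-V/def2-TZVP//B3LYP-D3(BJ)/def2-SVP in the gas phase for the methylsulfonyl member.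

How far have the two new bonds come at the saddle point? Bond orders are Wiberg bond orders in the IAO basis, at B3LYP-D3(BJ)/def2-SVP. The optimised structures of the groups joined through carbon have C7-C3 at 2.05 Å and C1-C8 at 2.54 Å at the transition state of the cyclopropyl member, C7-C3 at 2.03 Å and C1-C8 at 2.55 Å at the transition state of the ethyl member and C7-C3 at 2.09 Å and C1-C8 at 2.51 Å at the transition state of the trifluoromethyl member. The two remaining groups give C7-C3 at 2.02 Å and C1-C8 at 2.55 Å at the transition state of the acetoxy member and C7-C3 at 2.07 Å and C1-C8 at 2.55 Å at the transition state of the methylsulfonyl member.

Which of the two new bonds has come further? At the transition state of the acetoxy member, C7-C3 is further along than C1-C8, and C7-C3 is further along than C1-C8 at the transition state of the methylsulfonyl member. C7-C3 is further along than C1-C8 at the transition state of the trifluoromethyl member.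

How much of the change in bond order has been covered at the saddle point? On average the two forming bonds stand at 34% of their change in bond order at the transition state of the cyclopropyl member, and on average the two forming bonds stand at 32% of their change in bond order at the transition state of the trifluoromethyl member. The transition state is early in all five members.

How evenly do the two new bonds change from member to member? For the groups joined through carbon, the optimised structures carry a synchronicity of 0.60 at the transition state of the cyclopropyl member, a synchronicity of 0.59 at the transition state of the ethyl member and a synchronicity of 0.65 at the transition state of the trifluoromethyl member. The groups joined through oxygen and sulfur carry a synchronicity of 0.58 at the transition state of the acetoxy member and a synchronicity of 0.61 at the transition state of the methylsulfonyl member.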